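Read as drawn, `C=[CH:4][CH2:3][NH:1][CH:8]1OC1N>>N[C@H]1O[C-:8]1[NH+:1]=[CH2:3].C=[CH2:4]` has an allyl group on one side of a secondary amine nitrogen, N1, and a three-membered oxirane ring on the other. A class means here the same pattern of bonds that form, break or change their order, between the same elements; its members are steps of two public data sets, computed anew.

What stands on C8? This carbon belongs to the oxirane ring, with one bond to the ring oxygen and one to the other ring carbon. Its remaining two bonds go to N1 and to H8. The other ring carbon carries a primary amino group and one hydrogen, and none of its bonds changes.

What stands on the other side of N1? The nitrogen bears one hydrogen and joins C8 to C3, a methylene carbon. C3 is bonded in turn to C4, the inner carbon of a vinyl group. C4 bears one hydrogen and a double bond to a terminal methylene carbon.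

Which bonds change? Two bonds break and one forms. C8-H8 breaks and C4-H8 forms, which carries H8 from the ring carbon across to the vinyl carbon. C3-C4 breaks, which parts the allyl group between its methylene carbon and its vinyl carbon. C3-N1 rises to a double bond. The ring bonds at C8 and the carbon-carbon double bond at C4 are drawn the same on both sides.

What comes out? The step gives two molecules. One is ethene, `C=[CH2:4]`, in which C4 now bears the former H8. The other, `[CH2:3]=[NH+:1][C-:8]1O[C@@H]1N`, keeps the oxirane ring and has a new double bond between N1 and C3, now a terminal methylene carbon; N1 bears a formal positive charge and C8, with no hydrogen left, a formal negative charge.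

Both barriers are electronic energies in the gas phase, counted from the minimum at the reactant end of the path, on geometries from B3LYP-D3(BJ)/def2-SVP. From B3LYP/def2-SVP to B3LYP-D3(BJ)/def2-SVP this step's barrier goes from 72.4 kcal/mol to 72.1 kcal/mol: by -0.3 kcal/mol. The class's own record, 48 steps computed alike: a median move of -0.2 kcal/mol, eight of ten from -0.7 kcal/mol to +0.2 kcal/mol: this step lies inside that span. A small median move, -0.2 kcal/mol: what counts on a next step of this class computed alike is the allowance, 0.5 kcal/mol around the barrier at B3LYP/def2-SVP with the median added: it held in eight of ten or more of these steps. For this step too the sum came within the allowance: 72.2 kcal/mol, 0.1 kcal/mol from its barrier at B3LYP-D3(BJ)/def2-SVP; without the median added the miss is 0.3 kcal/mol; this step is itself among the 48 steps counted. With the geometries unchanged, a better level, ωB97M-V/def2-TZVP, gives this step a barrier of 83.8 kcal/mol.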